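Question: for the addition of `C#CC` to `NC=O`, follow the path from reactants to product and say where the transition state lies, how high it is, and in which order the bonds change.

At the reactant end there are two separate molecules. The alkyne `C[C:6]#[CH:8]` holds a triple bond between C6, which bears the methyl group, and C8, which bears a hydrogen. The amide `N[CH:9]=[O:3]` holds a carbon-oxygen double bond between C9 and O3, and C9 also bears the amino group. The product `C[C:6]1=[CH:8][O:3][CH:9]1N` is a ring of four atoms made of C6, C8, O3 and C9. Reading the two ends against each other gives the list of changes. C6-C9 forms. C8-O3 forms. C9-O3 drops to a single bond. C6-C8 drops to a double bond. The reacting atoms form a ring of four atoms at the transition state.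

Three things are open. Where on the path does the transition state come? How high does it stand? Do the two new bonds close as a pair, or one and then the other?

Two conventions are needed for the walk along the path. For the bonds, by bond order is meant the Wiberg bond order in the IAO basis. For the energies, barriers are counted from the complex of the two partners; unless something else is named they are given in electronic energy, in the gas phase, at B3LYP-D3(BJ)/def2-SVP.

The place to look in the middle of the path is the pair of new contacts, carbon to carbon on one side of the ring and carbon to oxygen on the other. In the calculation, 50% into the stretch of the path in which the bonds change, the electronic energy at B3LYP-D3(BJ)/def2-SVP in the gas phase stands at 51.1 kcal/mol above the complex of the two partners; C6-C9 is 2.45 Å long (bond order 0.32), C8-O3 is 1.44 Å long (0.86).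

The top of the path is located next: the transition state comes at 43% of the stretch of the path in which the bonds change. The climb to it comes out as a barrier of 51.9 kcal/mol in electronic energy above the complex of the two partners at B3LYP-D3(BJ)/def2-SVP in the gas phase. On the same geometries the second level yields a barrier of 53.5 kcal/mol in electronic energy above the complex of the two partners at ωB97M-V/def2-TZVP//B3LYP-D3(BJ)/def2-SVP in the gas phase.

What remains to inspect is the product end, where the four-membered ring is drawn closed and both new bonds are drawn as single bonds. The lengths and bond orders of the two contacts are again the things to read. The computed path shows that 100% into the stretch of the path in which the bonds change, the electronic energy at B3LYP-D3(BJ)/def2-SVP in the gas phase stands at 17.8 kcal/mol above the complex of the two partners; C6-C9 is 1.66 Å long (bond order 0.89), C8-O3 is 1.37 Å long (1.04).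

The last question concerns the sequence of the two closures. Each bond has a point at which its own change is at the midpoint. For the carbon-oxygen contact, C8-O3 reaches half of its change at 26% of the stretch of the path in which the bonds change. For the carbon-carbon contact, C6-C9 reaches half of its change at 61% of that stretch. As for the sequence, along the path C8-O3 changes before C6-C9.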